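In `[BH3-:5][NH3+:7]` a boron atom with a formal negative charge, B5, is bonded directly to a nitrogen atom with a formal positive charge, N7, and both carry only hydrogen. H5 sits on B5 and H7 sits on N7. The partner `C/[N:3]=[CH:8]/C1OCCO1` holds a carbon-nitrogen double bond, C8-N3: N3 bears a methyl group, and C8 bears one hydrogen and a five-membered ring with two oxygen atoms, attached through the ring carbon that lies between the two oxygens. The labelled equation is `[BH3-:5][NH3+:7].C/[N:3]=[CH:8]/C1OCCO1>>[BH2:5][NH2:7].C[NH:3][CH2:8]C1OCCO1`. Reading across it, H5-C8 forms while B5-H5 breaks, and H7-N3 forms while H7-N7 breaks. Two bonds form and two bonds break in the same step. C8-N3 drops to a single bond, which leaves the amine `CNCC1OCCO1`. The boron fragment is left as `BN`, drawn without formal charges.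

The saddle point of this double hydrogen transfer and the minima on both sides were optimised at B3LYP-D3(BJ)/def2-SVP in the gas phase; the other two levels are single points on those geometries. How high is the barrier, and how far does the number differ when the level is changed? A convention comes before any energy: unless something else is named, an energy here is an electronic energy at B3LYP-D3(BJ)/def2-SVP in the gas phase, and a barrier is counted from the separated molecules. The differences are taken level by level, starting from the level of the geometries. For the M06-2X single points, in electronic energy in the gas phase, the change from B3LYP-D3(BJ)/def2-SVP to M06-2X/6-31G(d)//B3LYP-D3(BJ)/def2-SVP raises the barrier, counted from the separated molecules, by 3.7 kcal/mol. For the range-separated level on the same basis set as the geometries, in electronic energy in the gas phase, the change from B3LYP-D3(BJ)/def2-SVP to ωB97X-D/def2-SVP//B3LYP-D3(BJ)/def2-SVP raises the barrier, counted from the separated molecules, by 1.9 kcal/mol.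

How much energy is released, counted between the separate molecules of the two sides? The geometry's own level yields a reaction energy in electronic energy between the separate, relaxed molecules of the two sides at B3LYP-D3(BJ)/def2-SVP in the gas phase that comes to -31.5 kcal/mol. The second level has a reaction energy in electronic energy between the separate, relaxed molecules of the two sides at M06-2X/6-31G(d)//B3LYP-D3(BJ)/def2-SVP in the gas phase that comes to -31.4 kcal/mol. The third level has a reaction energy in electronic energy between the separate, relaxed molecules of the two sides at ωB97X-D/def2-SVP//B3LYP-D3(BJ)/def2-SVP in the gas phase that comes to -34.0 kcal/mol.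

The barriers themselves come in the same order of levels: on the geometries optimised at B3LYP-D3(BJ)/def2-SVP, the saddle point's and those of the minima on both sides, the barrier in electronic energy above the separated molecules in the gas phase comes to 0.5 kcal/mol at B3LYP-D3(BJ)/def2-SVP, 4.2 kcal/mol at M06-2X/6-31G(d) and 2.4 kcal/mol at ωB97X-D/def2-SVP.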